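Same in both reactions: a three-membered ring of one carbon and two nitrogens joined by a double bond, a chlorine on the ring carbon, and on that carbon a methylene that carries an ether oxygen. The isopropoxy member as drawn: `CC(C)OC[C@@:1]1([Cl:4])[N:9]=[N:5]1>>CC(C)OC[C:1][Cl:4].[N:9]#[N:5]`. The trifluoromethoxy member starts from `FC(F)(F)OC[C@@:1]1([Cl:4])[N:9]=[N:5]1` and runs the same way. C1-N9 breaks and C1-N5 breaks in the same step, and N9 and N5 leave as `N#N`. Cl4 stays on C1, and so does the methylene.

What changes is the group on the ether oxygen: isopropyl in one member, trifluoromethyl in the other. It stands on no atom that loses a bond and on no neighbour of one. Going out from C1: the methylene, then the oxygen, then the varied group.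

Open questions. How high is the barrier in each member, and what does a group this far out do to it? At the transition state, how far has each ring bond gone? What charge sits on C1, N9 and N5? Where does the step end?

For the energies: the level is ωB97M-V/def2-TZVP//B3LYP-D3(BJ)/def2-SVP in the gas phase and the energies are given in electronic energy, unless something else is named; a barrier is counted from the reactant at its lowest located minimum. Barrier first. In the calculation, from the trifluoromethoxy member to the isopropoxy member the barrier in electronic energy above the reactant at its lowest located minimum at ωB97M-V/def2-TZVP//B3LYP-D3(BJ)/def2-SVP in the gas phase goes up by 3.0 kcal/mol, from 31.4 kcal/mol to 34.4 kcal/mol.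

Now the two transition states, one thing at a time. For bonds and charges: charges are IAO charges and bond orders are Wiberg bond orders in the IAO basis, at B3LYP-D3(BJ)/def2-SVP. The varied group hangs on the carbon side of the ring. The bonds to ask about are the two at C1: C1-N9, then C1-N5, and with them the charges on C1, N9 and N5. Side by side, the two members are about the same in the share of its change in bond order that C1-N9 has made, the share of its change in bond order that C1-N5 has made, the charge on C1, the charge on N9 and the charge on N5, all at the transition state. As for where the saddle point sits on the path, the transition state is central in both members.

Now the far end of the step. The products are `CC(C)OC[C]Cl` from the isopropoxy member and `FC(F)(F)OC[C]Cl` from the trifluoromethoxy member, each with `N#N`. Both carbon fragments keep the chlorine, the methylene and the ether oxygen, and the ring is gone. As computed, the reaction energy in electronic energy between the separate, relaxed molecules of the two sides at ωB97M-V/def2-TZVP//B3LYP-D3(BJ)/def2-SVP in the gas phase for the trifluoromethoxy member, 5.5 kcal/mol, is lower than that for the isopropoxy member, 7.4 kcal/mol.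

Back to the barrier for the close: the calculation finds that the barrier in electronic energy above the reactant at its lowest located minimum at B3LYP-D3(BJ)/def2-SVP in the gas phase for the isopropoxy member, 34.8 kcal/mol, is higher than that for the trifluoromethoxy member, 31.8 kcal/mol.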